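`FC(F)(F)O[C:8](=[CH2:1])[N-:7][N+:4]#[C:5]c1ccccc1`

Which bonds have to be made and broken among C5, C1, N4, N7 and C8 in the step `FC(F)(F)O[C:8](=[CH2:1])[N-:7][N+:4]#[C:5]c1ccccc1>>FC(F)(F)O[C:8]1=[N:7][N:4]=[C:5](c2ccccc2)[CH2:1]1`, and what barrier does this step carry within its class?

The step drawn here, read from left to right, is a 1,5-electrocyclisation of an N-vinyl nitrile imine.

One bond has to be made, C5-C1, and no bond has to be broken outright; three bonds between the reacting atoms change their drawn order. The reactant is a single open chain whose only ring is its phenyl group, and the chain of reacting atoms runs C5, N4, N7, C8, C1. C5 carries the phenyl group and is joined to N4 by a triple bond as drawn. N4 bears a formal positive charge, and its neighbour N7 bears a formal negative charge, so the molecule as a whole is neutral. N7 is joined to C8 by a single bond. C8 carries the trifluoromethoxy group through its oxygen atom and is joined to C1 by a double bond. C1 is a methylene end with two hydrogens and no other substituent. The two ends of this five-atom chain are C5 and C1, and C5-C1 forms between them. C8-C1 drops to a single bond. N7-C8 rises to a double bond. C5-N4 goes from a triple bond to a double bond. The bond between the two nitrogens is drawn single on both sides. What is new in the product is a five-membered ring, closed by C5-C1, which holds both nitrogens and carries no formal charge; C5 now bears the phenyl group and the ring methylene.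

Barriers from the reactant at its lowest located minimum, in electronic energy, in the gas phase, on geometries optimised at B3LYP-D3(BJ)/def2-SVP.

The barrier of this step: 18.3 kcal/mol at B3LYP-D3(BJ)/def2-SVP; 16.7 kcal/mol at B3LYP-D3(BJ)/def2-TZVP; the move, -1.6 kcal/mol.

The 99 steps of its class computed alike show -1.2 kcal/mol in the median for that change, eight of ten between -1.5 kcal/mol and -0.8 kcal/mol: this step lies under the lower end of that span.

The barrier at B3LYP-D3(BJ)/def2-SVP with the class's median added came within 0.4 kcal/mol of the barrier at B3LYP-D3(BJ)/def2-TZVP in eight of ten or more of these steps: allow for as much on a next step of the class.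

For this step the sum is 17.1 kcal/mol and the barrier at B3LYP-D3(BJ)/def2-TZVP 16.7 kcal/mol: 0.4 kcal/mol apart, within the allowance; that allowance is the span's longer side: a step can lie beyond the nearer end of the span and within the allowance; with nothing added the two barriers lie 1.6 kcal/mol apart; this step is itself among the 99 steps counted.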